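The bonds to be made and broken can be read from the labels of `COc1cc[c:4]([O:7]/[C:2](C)=[N:8]/C)cc1>>COc1cc[c:4]([N:8](C)[C:2](C)=[O:7])cc1`: C4-N8 forms and C4-O7 breaks. The step drawn here, read from left to right, is a Chapman rearrangement.

What is the molecule on the left? It is an aryl imidate, `C/[N:8]=[C:2](\C)[O:7][c:4]1ccc(OC)cc1`. Its central carbon, C2, carries a methyl group, is joined to O7 by a single bond and is joined to N8 by a double bond. N8 carries a methyl group of its own. O7 links C2 to C4, a carbon of the benzene ring.

What is the molecule on the right? It is a tertiary amide, `COc1cc[c:4]([N:8](C)[C:2](C)=[O:7])cc1`. C2 still carries its methyl group, and O7 is now a carbonyl oxygen with C2 as its one neighbour. N8 now holds three carbons: its methyl carbon, C2 and C4.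

What happens between C2 and its two neighbours O7 and N8? Both atoms stay attached to C2 on both sides of the reaction, and the drawn structures move the double bond from one to the other. O7-C2 rises to a double bond. C2-N8 drops to a single bond. One bond forms and one breaks, then, and these two change their order and stay in place.

Which group changes its position? The methoxyphenyl group passes from O7 to N8, and C4 is the ring carbon through which it is attached on each side. The molecule has three methyl groups, and each keeps its place: one on C2, one on N8 and one on the oxygen of the methoxy group.

What stands at the reacting atoms? C4 is flanked by two ring carbons, each bearing a hydrogen, and the methoxy group sits para to C4. C2 bears its methyl group and N8 bears its methyl group, on the left of the reaction as on the right. In the reactant, the chain from C4 to N8 runs through O7 and C2.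

Counted from the minimum at the reactant end of the path, the energies are electronic, at B3LYP-D3(BJ)/def2-SVP in the gas phase; how far a bond has come is measured by the share made of its change in Wiberg bond order from end to end of the path. 43.3 kcal/mol up to the saddle point, -19.2 kcal/mol from end to end of the path. The saddle point in numbers: C4-N8 1.87 Å (bond order 0.49) and C4-O7 1.75 Å (bond order 0.53). There the two forming and breaking bonds have come 46% of their way on the mean; in its class, 111 steps computed alike, the median is 46% and eight of ten lie between 45% and 47%: this step lies at that median. These steps split at their median reaction energy, -18.7 kcal/mol: the more downhill half has its saddle points at a median of 46%, the other half at 46%: within a point of each other: in this class the two halves do not part; this step is of the more downhill half. Three classes computed alike, in the order of their median reaction energies, each with that median and with the median of how far the bonds have come at its saddle points: 298 steps of the kind a 1,3-dipolar cycloaddition of an azimine to an alkyne: -50.3 kcal/mol, 30%; this step's own class, 111 steps: -18.7 kcal/mol, 46%; 383 steps of the kind an azide-tetrazole ring closure: +0.9 kcal/mol, 36%. Eight of ten or more of the steps of this step's class keep within one point of its median; allow for as much on a next step of the class. At the more reliable ωB97M-V/def2-TZVP the median reaction energy for the azide-tetrazole ring closure would be about -5 kcal/mol in place of +0.9 kcal/mol, so over half of the steps counted for it are downhill, not uphill.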